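`c1ccc(-[c:7]2nc[cH:2][n:5][n:1]2)cc1.C1CC1[C:8]#[CH:9]`

C7-C8 and C2-C9 have to be made and C7-N1 and N5-C2 have to be broken in `c1ccc(-[c:7]2nc[cH:2][n:5][n:1]2)cc1.C1CC1[C:8]#[CH:9]>>c1ccc(-[c:7]2nc[cH:2][cH:9][c:8]2C2CC2)cc1.[N:5]#[N:1]`: what does each reacting atom bear on either side of this step?

The step drawn here, read from left to right, is a Diels-Alder reaction of a triazine or pyridazine with an alkyne in which dinitrogen leaves in the same kinetic step. From the saddle point the path followed at this level leads down to the aromatic ring and dinitrogen and passes the bicyclic adduct's geometry without stopping at a minimum.

The six-membered ring of `c1ccc(-[c:7]2nc[cH:2][n:5][n:1]2)cc1` holds three nitrogen atoms: N1 and N5, bonded to each other, and a third that carries no label. Its three carbon atoms are C7, C2 and an unlabelled carbon. C7 stands between N1 and the unlabelled nitrogen and bears a phenyl group. C2 stands between N5 and the unlabelled carbon and bears one hydrogen. The ring path from C7 to C2 runs through N1 and N5 on one side and through the unlabelled nitrogen and carbon on the other.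

In `[CH:9]#[C:8]C1CC1`, a triple bond joins C8 and C9; C8 bears a cyclopropyl group and C9 bears one hydrogen. C7-C8 forms between the phenyl-bearing ring carbon and the cyclopropyl-bearing alkyne carbon, and C2-C9 forms between the two hydrogen-bearing carbons. C7-N1 and N5-C2 break, and N1 and N5 leave the ring as `N#N`, in which a triple bond joins them.

The product `c1ccc(-[c:7]2nc[cH:2][cH:9][c:8]2C2CC2)cc1` is a pyridine: its six-membered ring holds C8 and C9 in place of N1 and N5, and one nitrogen remains in it. C8 now bears its cyclopropyl group next to the phenyl-bearing C7, and C9 and C2, each with one hydrogen, are neighbours.

B3LYP-D3(BJ)/def2-SVP for energies, geometries and harmonic frequencies alike, ideal gases at 298.15 K and 1 atm each; in this class two molecules meet at the saddle point, and barriers count from the separated molecules. A free energy of activation holds more than the electronic barrier: the changes in zero-point energy and thermal enthalpy, and the entropy change times minus the temperature. This step's barrier goes from 18.1 kcal/mol in electronic energy to 32.0 kcal/mol in free energy: by +13.9 kcal/mol. At the saddle point the two partners travel and tumble as one body; the free motion that is lost shows in the entropy term, +13.7 kcal/mol by itself. Counted over 40 of the class's steps, the correction has a median of +13.8 kcal/mol; the middle four fifths reach from +12.2 kcal/mol to +14.7 kcal/mol; the step told here lies inside that range. Adding 13.8 kcal/mol to the electronic barrier of each of these steps gave the one in free energy to within 1.6 kcal/mol in at least four cases in five: the margin to keep. Checked on this step itself: 31.9 kcal/mol from the rule, 32.0 kcal/mol from the calculation, a distance of 0.1 kcal/mol, inside the margin.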